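`C[C:5](C)=[CH:1]Br.Clc1ccc([C:9](=[O:10])[O:4][OH:2])cc1>>C[C:5]1(C)[C@H:1](Br)[O:2]1.Clc1ccc([C:9]([OH:10])=[O:4])cc1`

`C[C:5](C)=[CH:1][N+](=O)[O-].Clc1ccc([C:9](=[O:10])[O:4][OH:2])cc1>>C[C:5]1(C)[C@H:1]([N+](=O)[O-])[O:2]1.Clc1ccc([C:9]([OH:10])=[O:4])cc1`

The pair shown is made of two reactions of a single class: from left to right as drawn, an epoxidation of an alkene by a peracid (the Prilezhaev reaction) each time.

The two reactions differ at one position: C1 carries a bromine atom in the bromo member and a nitro group, bonded through its nitrogen, in the nitro member. The left-hand side of each member holds two molecules. One is an alkene in which a double bond joins C1 to C5; C5 bears two methyl groups, and C1 bears one hydrogen and the varied group. The other is a peracid, identical in both members: C9 stands on a para-chlorophenyl ring and carries a double bond to O10 and a single bond to O4, and O4 is bonded to O2, which bears H2. The right-hand side of each member also holds two molecules. One is an epoxide, a three-membered ring of two carbons and one oxygen. The other is a carboxylic acid with the chlorinated ring of the peracid. C5-O2 and C1-O2 are new bonds, closing the ring, and H2-O10 is a new bond in the acid. O2-H2 and O2-O4 are lost. C5-C1 drops to a single bond, C9-O10 drops to a single bond, and O4-C9 rises to a double bond. The varied group stands on C1 on both sides, which places it on an atom whose bonds change: on the left on a carbon of the double bond, on the right on a ring carbon bonded to O2 and C5.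

The four reaction energies are electronic energies, computed for the gas phase; reactants and products keep the structures optimised at B3LYP-D3(BJ)/def2-SVP, at whichever level their energy is computed; either member's reaction energy is a difference between the separate, relaxed molecules of the two sides: right-hand side less left-hand side; two reaction energies within 1.0 kcal/mol of each other are too close to call; otherwise the more negative one is named as the lower. At B3LYP/def2-SVP the reaction energy of the bromo member is -51.3 kcal/mol and that of the nitro member -50.1 kcal/mol: a difference of 1.2 kcal/mol, and the bromo member lies lower. For the reaction energy at B3LYP-D3(BJ)/def2-SVP the calculation returns -51.3 kcal/mol for the bromo member and -50.1 kcal/mol for the nitro member; the bromo member's reaction energy is the lower of the two, by 1.2 kcal/mol. On paper, the nitro member's reaction forwards and the bromo member's backwards add up to an exchange, whose energy is the nitro member's reaction energy less the bromo member's. From B3LYP/def2-SVP to B3LYP-D3(BJ)/def2-SVP, 0.0 kcal/mol is the shift of the bromo member's reaction energy and 0.0 kcal/mol that of the nitro member's; the difference is +1.2 kcal/mol both times: unchanged to the tenth. The count for this class covers 570 pairs built from 412 reactions: by size, reaction energies shift by 0.1 kcal/mol in the median and differences change by 0.1 kcal/mol; eight in ten differences change by no more than 0.2 kcal/mol; of 315 pairs with a lower member at B3LYP/def2-SVP, that member is still the lower at B3LYP-D3(BJ)/def2-SVP in 309, the other one in none, and the call is too close in 6; that count includes this pair. If a further pair from the class is to be judged, take the difference at B3LYP-D3(BJ)/def2-SVP to be its value at B3LYP/def2-SVP: within 0.2 kcal/mol of that value eight times out of ten; the lower member stays the lower in 309 of 315 pairs that can be ranked; here the difference is no steadier than a single reaction energy, whose median shift is 0.1 kcal/mol against 0.1 kcal/mol; what is measured is the change of level, not the error of either level. The rule holds exactly here: the difference is the same to the tenth at both settings; the ranking is the same both times: the bromo member lies lower at B3LYP/def2-SVP and at B3LYP-D3(BJ)/def2-SVP.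

How often such an estimate holds was counted on some computed cases of the class; for further cases it may hold less often.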